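I start with what is drawn. One partner is `CC(=O)[N-:9][N+:1](C)=[CH2:5]`. N1 carries a formal positive charge, a methyl group and the methylene C5. N9 carries the formal negative charge and an acetyl group. The other partner is `CO[C:3](C)=[CH2:2]`. Its C2 is a bare methylene end. Its C3 holds a methyl group and a methoxy group.

The product is `CO[C@:3]1(C)[N:9](C(C)=O)[N:1](C)[CH2:5][CH2:2]1`. I trace its ring: C3, N9, N1, C5, C2, and back to C3. Five atoms. C3 now has four different neighbours, so it is a stereocentre.

Now the bookkeeping of bonds. C5-C2 forms. N9-C3 forms. C5-N1 drops to a single bond. C2-C3 drops to a single bond. The shape of the transition state is endo, and I leave it at that. Endo and exo go by the alkene's methyl group here, and not by its ether group.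

My questions stand as follows. Where on the path does the transition state lie? Do the two new bonds change at once, or one after the other? How high is the climb?

I need conventions to go on. For the energies, the level is B3LYP-D3(BJ)/def2-SVP in the gas phase and the energies are given in electronic energy, unless something else is named; a barrier is counted from the complex of the two partners. For the bonds, the bond orders are of Wiberg's kind, in the IAO basis.

I walk the path from the reactant end. I pick a point on the climb and look at two things: the gap between the two methylene carbons, and the gap between the acylated nitrogen and the carbon with the methoxy group. In the calculation, at 26% of the stretch of the path in which the bonds change the electronic energy at B3LYP-D3(BJ)/def2-SVP in the gas phase is 11.1 kcal/mol above the complex of the two partners, with C5-C2 at 2.32 Å (bond order 0.25), N9-C3 at 2.52 Å (0.13).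

The top comes next on my walk. On its position, the transition state lies at 33% of the stretch of the path in which the bonds change.

Now I move to the product side of the top. I keep my eyes on the same two contacts and read each one against its partner. There, at 74% of the stretch of the path in which the bonds change the electronic energy at B3LYP-D3(BJ)/def2-SVP in the gas phase is 10.5 kcal/mol below the complex of the two partners, with C5-C2 at 1.57 Å (bond order 0.95), N9-C3 at 2.00 Å (0.58).

That brings me to the question of sequence, and I want it settled over the whole walk. The computed bond orders decide it: along the path C5-C2 changes before N9-C3.

The height is what remains. The path's own level has a barrier in electronic energy above the complex of the two partners at B3LYP-D3(BJ)/def2-SVP in the gas phase that comes to 11.8 kcal/mol. A single-point energy on the same geometries yields a barrier in electronic energy above the complex of the two partners at ωB97M-V/def2-TZVP//B3LYP-D3(BJ)/def2-SVP in the gas phase that comes to 15.0 kcal/mol.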